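Question: which bonds change in the step below, between which atoms, and what barrier does the step have?

The step is `COc1ccccc1[C@H:3]1[O:2][C:6](=O)[C:7]1(C)C>>COc1ccccc1[CH:3]=[C:7](C)C.O=[C:6]=[O:2]`.

The step drawn here, read from left to right, is a loss of carbon dioxide from a beta-lactone ([2+2] cycloreversion to an alkene).

C3 carries one hydrogen and an aryl group: a benzene ring with a methoxy group on the ring carbon next to the one bonded to C3. As drawn, C3 is a stereocentre. Its neighbour C7 carries two methyl groups and no hydrogen, and its remaining two bonds go to C3 and C6. C6 is a carbonyl carbon: it holds a doubly bonded oxygen, and its single bonds go to O2 and C7. O2 is the ring oxygen, bonded to C3 and C6. The reactant therefore holds a four-membered ring made up of C3, O2, C6 and C7, with the carbonyl oxygen outside it.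

The step touches all four bonds of that ring. Two bonds break: C7-C6 and C3-O2. The other two remain and change their order. C7-C3 rises to a double bond, which gives the alkene `COc1ccccc1[CH:3]=[C:7](C)C`: C3 now bears its hydrogen and the aryl group and is no longer a stereocentre, while C7 bears the two methyl groups. O2-C6 rises to a double bond, which gives carbon dioxide, `O=[C:6]=[O:2]`, where C6 now has two double bonds, one to O2 and one to the former carbonyl oxygen. One molecule has become two.

Counted from the reactant at its lowest located minimum: electronic energies, gas phase, geometries from B3LYP-D3(BJ)/def2-SVP throughout.

44.3 kcal/mol at M06-2X/def2-TZVP, 44.0 kcal/mol at ωB97M-V/def2-TZVP: this step's barrier moves by -0.3 kcal/mol between the two.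

Its class, 166 steps computed alike, has a median of -0.6 kcal/mol for that change, with eight of ten from -1.2 kcal/mol to 0.0 kcal/mol: this step lies inside that span.

A next step of this class computed alike: its barrier at M06-2X/def2-TZVP plus the class's median, give or take 0.6 kcal/mol, is what to expect at ωB97M-V/def2-TZVP: it held in eight of ten or more of these steps.

On this step itself 44.3 kcal/mol with the median added gives 43.7 kcal/mol, 0.3 kcal/mol from the 44.0 kcal/mol at ωB97M-V/def2-TZVP: within that allowance.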